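The bonds that have to be made in `C[C:7]#[N+:6][O-:5].COC[C:4]#[N:2]>>COC[c:4]1[o:5][n:6][c:7](C)[n:2]1` are C7-N2 and O5-C4, and no bond between atoms joined on the left breaks. As drawn, from left to right, this step is a 1,3-dipolar cycloaddition of a nitrile oxide to a nitrile. The step joins two molecules into one, and every atom of both partners appears in the product. One partner, `C[C:7]#[N+:6][O-:5]`, is acetonitrile oxide. Its reacting atoms run in a chain from C7 through N6 to O5: C7 is joined to N6 by a triple bond, N6 carries a formal positive charge, and O5, singly bonded to N6, carries a formal negative charge. C7 bears a methyl group, while N6 and O5 bear no further group. The other partner, `COC[C:4]#[N:2]`, is methoxyacetonitrile, a neutral molecule. Its reacting atoms are the two ends of a cyano group, with C4 joined to N2 by a triple bond. N2 is terminal and bears no substituent. C4 bears a methylene group, and that methylene carbon carries the oxygen of a methoxy group; this ether oxygen stands two bonds from C4 and is not one of the reacting atoms. Each partner offers two atoms to the new bonds. The carbon end of the chain, C7, meets the nitrogen end of the cyano group, N2, and the oxygen end of the chain, O5, meets the carbon end of the cyano group, C4. At the saddle point the reacting atoms form a ring of five atoms, in the sequence C4, O5, N6, C7, N2. The product, `COC[c:4]1[n:2][c:7](C)[n:6][o:5]1`, is an oxadiazole with no formal charges as drawn. In its five-membered ring O5 stands between C4 and N6, and N2 stands between C4 and C7. C7 has two neighbours in its partner and three in the product, and the same goes for C4; O5 and N2 each have one neighbour in their partners and two in the product, while N6 keeps its two neighbours, O5 and C7. The ring carries the methyl group on C7 and the methoxymethyl group on C4. No bond inside either of these groups is among those that change. At B3LYP-D3(BJ)/def2-SVP in the gas phase: electronic energies, counted from the complex of the two partners; a bond's progress is the share made of its change in Wiberg bond order between the path's two ends. 18.2 kcal/mol up to the saddle point, -45.9 kcal/mol from end to end of the path. At the saddle point C7-N2 measures 2.04 Å (bond order 0.32) and O5-C4 measures 2.19 Å (bond order 0.23). There the two forming bonds have come 23% of their way on the mean; in its class, 66 steps computed alike, the median is 21% and eight of ten lie between 19% and 23%: this step lies at the upper edge of that span, within a point of its end. Cut in two at their median reaction energy, -52.6 kcal/mol, these steps part so: the more downhill half has its saddle points at a median of 20%, the other half at 22%: in this class the bonds have come less far at the saddle points of the more downhill steps; this step is of the less downhill half. The 159 classes computed alike, cut in three by their median reaction energies: in the most downhill third (-108.0 kcal/mol to -34.6 kcal/mol) the classes' saddle points lie at a median of 26%, in the middle third at 39%, in the third at the uphill end (-9.5 kcal/mol to +38.3 kcal/mol) at 51%; this step's class, at -52.6 kcal/mol, is of the first third; for related steps textbooks know this direction, the more downhill the earlier the saddle point, as the Hammond postulate. On a next step of this step's class allow for 2 points to either side of the class's median: eight of ten or more of its steps lie within that; less far the more downhill that next step is.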